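`C=C[C:4]#[N+:8][O-:9].FC(F)[C:3](C1CC1)=[O:1]`

The ring of five atoms in which the bonds change runs C4, N8, O9, C3 and O1, and the reaction as drawn is `C=C[C:4]#[N+:8][O-:9].FC(F)[C:3](C1CC1)=[O:1]>>C=C[C:4]1=[N:8][O:9][C@@:3](C(F)F)(C2CC2)[O:1]1`. On the left, C4, N8 and O9 form a linear chain: C4 bears a vinyl group, N8 carries a formal positive charge and O9 a formal negative one. In the other molecule, C3 bears a difluoromethyl group and a cyclopropyl ring, and it is doubly bonded to O1. Two new bonds close the ring: C4-O1 forms and O9-C3 forms. O1-C3 drops to a single bond, and C4-N8 is drawn triple on the left and double on the right. The step drawn here, read from left to right, is a 1,3-dipolar cycloaddition of a nitrile oxide to a carbonyl group.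

How high is the barrier of this step, and how many numbers can one saddle point carry? The setting, unless another is named: electronic energy, ωB97M-V/def2-TZVP//B3LYP-D3(BJ)/def2-SVP, the gas phase, with a barrier measured from the separated molecules. The saddle point carries a 9.8 kcal/mol barrier above the separated molecules, in electronic energy at ωB97M-V/def2-TZVP//B3LYP-D3(BJ)/def2-SVP in the gas phase.

What becomes of that number when the kind of energy changes? With zero-point energy, the step shows a 10.6 kcal/mol barrier above the separated molecules, in electronic energy with zero-point energy at ωB97M-V/def2-TZVP//B3LYP-D3(BJ)/def2-SVP in the gas phase. The next kind is enthalpy, with a 10.0 kcal/mol barrier above the separated molecules, in enthalpy at ωB97M-V/def2-TZVP//B3LYP-D3(BJ)/def2-SVP in the gas phase.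

Then comes the free energy. Taken as a quantity of activation, it is the difference between the saddle point and the separated molecules at a stated temperature and standard state, and it is the quantity that enters the rate of a step. Its harmonic form gives a 23.8 kcal/mol barrier above the separated molecules, in free energy (harmonic, 1 atm) at ωB97M-V/def2-TZVP//B3LYP-D3(BJ)/def2-SVP in the gas phase. With the low modes treated apart, the step shows a 24.2 kcal/mol barrier above the separated molecules, in free energy (low modes after Grimme, 1 atm) at ωB97M-V/def2-TZVP//B3LYP-D3(BJ)/def2-SVP in the gas phase.

And the standard state? The harmonic treatment gives a 21.9 kcal/mol barrier above the separated molecules, in free energy (harmonic, 1 M) at ωB97M-V/def2-TZVP//B3LYP-D3(BJ)/def2-SVP in the gas phase. The treatment of the low modes gives a 22.3 kcal/mol barrier above the separated molecules, in free energy (low modes after Grimme, 1 M) at ωB97M-V/def2-TZVP//B3LYP-D3(BJ)/def2-SVP in the gas phase.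

What does the choice of method do to the same structures? Keeping the structures of the saddle point and of the minima on both sides as B3LYP-D3(BJ)/def2-SVP gave them, the barrier in electronic energy above the separated molecules in the gas phase is 7.4 kcal/mol at B3LYP-D3(BJ)/def2-SVP, 12.8 kcal/mol at B3LYP/6-31G(d), 6.0 kcal/mol at B3LYP-D3(BJ)/6-31G(d), 7.9 kcal/mol at PBE0-D3(BJ)/def2-SVP and 9.8 kcal/mol at ωB97M-V/def2-TZVP.

Each change can be read singly, starting from the level of the geometries. In electronic energy in the gas phase, the change from B3LYP-D3(BJ)/def2-SVP to B3LYP/6-31G(d)//B3LYP-D3(BJ)/def2-SVP raises the barrier, counted from the separated molecules, by 5.4 kcal/mol. The next pair differs in its outcome: in electronic energy in the gas phase, the change from B3LYP-D3(BJ)/def2-SVP to B3LYP-D3(BJ)/6-31G(d)//B3LYP-D3(BJ)/def2-SVP lowers the barrier, counted from the separated molecules, by 1.4 kcal/mol. The remaining functional is the third comparison: in electronic energy in the gas phase, the change from B3LYP-D3(BJ)/def2-SVP to PBE0-D3(BJ)/def2-SVP//B3LYP-D3(BJ)/def2-SVP moves the barrier, counted from the separated molecules, by 0.5 kcal/mol: the two values count as about the same.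

Where does the step lead, once the ring has closed? The path has a reaction energy that comes to -23.9 kcal/mol between the minima at the two ends of the path, in electronic energy at B3LYP-D3(BJ)/def2-SVP in the gas phase. The calculation finds a reaction energy that comes to -33.0 kcal/mol between the minima at the two ends of the path, in electronic energy at ωB97M-V/def2-TZVP//B3LYP-D3(BJ)/def2-SVP in the gas phase.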